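`[Pd+:1](<-[P:3](C(C)(C)C)(C(C)(C)C)C)(<-[OH:5][B-:4]1([c:2]2ccc(F)cc2)OCCO1)[c:6]1c(-c2ccc(F)cc2)nc2sc(nn21)Cc1ccccc1>>[Pd:1]([c:2]1ccc(cc1)F)(<-[P:3](C(C)(C)C)(C)C(C)(C)C)([c:6]1c(nc2sc(Cc3ccccc3)nn21)-c1ccc(F)cc1)<-[OH:5][B:4]1OCCO1` Begin at the far end, at the fluorophenyl ring whose carbon C2 sits on boron B4. B4 holds four groups and bears the negative charge: C2, the two oxygens of a five-membered glycol ring, and the hydroxyl oxygen O5. A neural network potential named OrbMol v2 supplied both energies and geometries. From O5 the walk reaches the metal, as O5 hands both electrons to Pd1, which bears the positive charge. The other two groups on Pd1 are P3 and C6. P3 belongs to di-tert-butylmethylphosphine. C6 belongs to a fused pair of five-membered rings, an imidazole and a thiadiazole, with a second fluorophenyl ring on the neighbouring carbon and a benzyl group at the far end of the pair. The drawing shows a transmetalation from a bound boronate. The group on the move is the fluorophenyl ring on C2. Pd1-C2 forms and C2-B4 breaks. Only this step of the coupling was computed, starting from the bound boronate. In the drawn end, B4 carries no charge and holds three groups, the glycol oxygens and O5, while a neutral Pd1 holds four: C2, P3, C6 and O5.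

The drawing leaves the shape open. Where does C2 sit before it leaves boron? What stands opposite what on the metal on the way over? How far along is the transfer at the top of the climb? What happens around boron as it lets go of C2? Does O5 keep its grip on both atoms? And how does the energy run?

At the start C2 is bound to B4 and already reaches the fourth site on Pd1. At the transition state C2 stands opposite P3, and O5 opposite C6. Pd1-C2 is 2.14 Å at the saddle, against 2.33 Å at the start and 2.04 Å at the end. The potential aims to copy ωB97M-V with def2-TZVPD. C2-B4 is 1.64 Å at the start and 2.00 Å in the transition structure. At the transition state the total of the angles between the oxygens at B4 comes to 342°; it is 324° at the start and 360° at the end. Pd1-O5 is 2.11 Å at the start and 2.16 Å at the saddle point. B4-O5 moves from 1.57 Å through 1.46 Å in the transition state to 1.39 Å. Pd1-C6 stays at 1.97 Å throughout.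

Energies are gas-phase electronic energy, counted from the first minimum. The transfer has to cross a 9.7 kcal/mol barrier. The barrier rests on one starting conformer. The end minus the start comes to -0.9 kcal/mol, and the two count as level.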